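The structures of `CC(C)/[N:4]=[C:9](\C)[N-:7][N+:3]#[C:6]c1ccc(Br)cc1>>CC(C)[n:4]1[c:9](C)[n:7][n:3][c:6]1-c1ccc(Br)cc1` place a bromophenyl group on C6, an isopropyl group on N4 and a methyl group on C9. On the left, C6 is triply bonded to N3, which bears a formal positive charge, and N7 next to it bears a formal negative charge. N7 is joined to C9, and C9 is doubly bonded to N4, so the chain runs from N4 through C9, N7 and N3 to C6. On the right, C6-N4 is a new bond, and the bromophenyl, isopropyl and methyl groups stay on the atoms that held them. The product holds a five-membered ring. As drawn, from left to right, this step is a ring closure of an N-imidoyl nitrile imine to a 4H-1,2,4-triazole.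

How high is the saddle point that separates these two ends? How far does that figure move from one kind of energy to the next? And from which starting point is it counted? Here the level is ωB97M-V/def2-TZVP//B3LYP-D3(BJ)/def2-SVP in the gas phase, energies are told in electronic energy and a barrier is measured from the reactant at its lowest located minimum, save where something else is named. For the closure of C6-N4, the calculation finds a 3.6 kcal/mol barrier at ωB97M-V/def2-TZVP//B3LYP-D3(BJ)/def2-SVP in the gas phase, in electronic energy, above the reactant at its lowest located minimum. Zero-point energy is the next term to enter, and with it the step shows a 3.2 kcal/mol barrier at ωB97M-V/def2-TZVP//B3LYP-D3(BJ)/def2-SVP in the gas phase, in electronic energy with zero-point energy, above the reactant at its lowest located minimum. The enthalpy of activation is the enthalpy of the saddle point minus that of the reactant, with zero-point and thermal energy included in both. Placed on that scale, the step has a 2.7 kcal/mol barrier at ωB97M-V/def2-TZVP//B3LYP-D3(BJ)/def2-SVP in the gas phase, in enthalpy, above the reactant at its lowest located minimum. Free energy comes next, and the harmonic treatment yields a 4.5 kcal/mol barrier at ωB97M-V/def2-TZVP//B3LYP-D3(BJ)/def2-SVP in the gas phase, in free energy (harmonic, 1 atm), above the reactant at its lowest located minimum. The low modes come up for treatment of their own, which brings a 4.0 kcal/mol barrier at ωB97M-V/def2-TZVP//B3LYP-D3(BJ)/def2-SVP in the gas phase, in free energy (low modes after Grimme, 1 atm), above the reactant at its lowest located minimum. The standard state is the last term on this road, and it brings a 4.5 kcal/mol barrier at ωB97M-V/def2-TZVP//B3LYP-D3(BJ)/def2-SVP in the gas phase, in free energy (harmonic, 1 M), above the reactant at its lowest located minimum. Its counterpart for the low modes is a 4.0 kcal/mol barrier at ωB97M-V/def2-TZVP//B3LYP-D3(BJ)/def2-SVP in the gas phase, in free energy (low modes after Grimme, 1 M), above the reactant at its lowest located minimum.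

From where does the count run? The reactant is one molecule, and the path begins at a minimum of its own. That starting point carries a 3.6 kcal/mol barrier at ωB97M-V/def2-TZVP//B3LYP-D3(BJ)/def2-SVP in the gas phase, in electronic energy, above the minimum at the reactant end of the path.

Where does the step lead? The ring closure ends at the product `Cc1nnc(-c2ccc(Br)cc2)n1C(C)C`. The step has a reaction energy of -60.3 kcal/mol at ωB97M-V/def2-TZVP//B3LYP-D3(BJ)/def2-SVP in the gas phase, in electronic energy, between the minima at the two ends of the path. The step also has a reaction energy of -51.8 kcal/mol at B3LYP-D3(BJ)/def2-SVP in the gas phase, in electronic energy, between the minima at the two ends of the path.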